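At the reactant end of the path stands one molecule, `O=[C:7]([CH2:2]O)[CH2:1][CH2:3][OH:9]`, with every bond as drawn. The carbonyl carbon C7 carries two carbon arms. One is the methylene C2, which bears a hydroxyl group. The other is the chain from C1 to C3, which ends in the hydroxyl oxygen O9 and its hydrogen H9. The products are three: the ketene `O=[C:7]=[CH2:1]`, methanol `O[CH3:2]` and formaldehyde `[O:9]=[CH2:3]`.

Comparing the two sides of `O=[C:7]([CH2:2]O)[CH2:1][CH2:3][OH:9]>>O=[C:7]=[CH2:1].O[CH3:2].[O:9]=[CH2:3]` gives the list of changes. C7-C2 breaks, which frees the hydroxymethyl carbon from the carbonyl group. C3-C1 breaks, which cuts the chain. O9-H9 breaks, and the hydrogen is taken up by carbon as C2-H9 forms. In the drawn structures O9-C3 rises to a double bond, and C1-C7 rises to a double bond as well. The atoms C7, C2, H9, O9, C3 and C1 are linked in a closed loop by these six bonds, and the reacting atoms form a ring of six atoms at the transition state.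

Three bonds break and one forms in a single elementary step, and this leaves several questions open. Where do the atoms stand, and what is the energy, at the start of the stretch in which the bonds change? Where in that stretch does the transition state lie? How far has each bond come there? How high is the barrier, and how does a second level of theory place it? Where does the stretch end?

Two conventions are needed for what follows. For the bonding, by bond order is meant the Wiberg bond order in the IAO basis, by charge the IAO charge. For the energetics, energies are given in electronic energy at B3LYP-D3(BJ)/def2-SVP in the gas phase, unless something else is named, and a barrier is counted from the minimum at the reactant end of the path.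

The place to look at the outset is the contact between C2 and H9, alongside the two carbon-carbon bonds that are to be cut. In the computed path, at 1% of the stretch of the path in which the bonds change the electronic energy at B3LYP-D3(BJ)/def2-SVP in the gas phase is 28.6 kcal/mol above the minimum at the reactant end of the path, with C2-H9 at 1.92 Å (bond order 0.03), O9-H9 at 0.95 Å (0.82), C3-C1 at 1.57 Å (0.96), C7-C2 at 1.81 Å (0.83).

Next comes the position of the saddle point. According to the calculation, the transition state lies at 43% of the stretch of the path in which the bonds change, and judged by how far the bond changes have come, the transition state is late. On the overall form of the profile, the path has a single stage.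

What can be said of the relative progress of the bonds at that point concerns chiefly the chain bond. C7-C2 is further along than C3-C1 at the transition state, and at the transition state, C2-H9 is further along than C3-C1. For the hydroxyl bond, at the transition state, C3-C1 is less advanced than O9-H9, while at the transition state, C7-C2 and O9-H9 are about equally far along.

The height of the saddle point is the next matter. The path's own level yields an 89.6 kcal/mol barrier in electronic energy above the minimum at the reactant end of the path at B3LYP-D3(BJ)/def2-SVP in the gas phase. A single-point evaluation on the same geometries returns a 95.9 kcal/mol barrier in electronic energy above the minimum at the reactant end of the path at ωB97M-V/def2-TZVP//B3LYP-D3(BJ)/def2-SVP in the gas phase.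

It remains to see how separate the three fragments are where the bond changes run out, with attention to the two carbon-carbon distances and to H9 on its new carbon. There, at 100% of the stretch of the path in which the bonds change the electronic energy at B3LYP-D3(BJ)/def2-SVP in the gas phase is 58.5 kcal/mol above the minimum at the reactant end of the path, with C2-H9 at 1.10 Å (bond order 0.91), O9-H9 at 1.88 Å (0.04), C3-C1 at 2.43 Å (0.10), C7-C2 at 2.72 Å (0.02).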